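Start with the groups at the reacting atoms, as you see them drawn: `[CH:1]#[N+:8][NH-:4].CO[C:6](C)=[CH2:9]>>CO[C@@:6]1(C)[NH:4][N:8]=[CH:1][CH2:9]1`. As drawn, from left to right, this step is a 1,3-dipolar cycloaddition of a nitrile imine to an alkene. What sits on each end of the nitrile imine? C1 carries one hydrogen and is triple-bonded to N8, which bears a formal plus charge; N4, with a formal minus charge, carries one hydrogen too. And the alkene? C6 holds a methoxy group and a methyl group, while C9 is a methylene end. Which bonds are new? C1-C9 forms, and N4-C6 forms. C9-C6 drops to a single bond, and C1-N8 is a double bond on the right of the arrow. What do you get? A neutral ring of five atoms, C6, N4, N8, C1 and C9, drawn with one configuration at C6, which bears four different groups. No structure was relaxed in a solvent model: each such model acts on the gas-phase geometries as they are; a barrier is counted from the separated molecules; the barriers told here are electronic energies, all at B3LYP-D3(BJ)/def2-SVP. This step has a barrier of 6.2 kcal/mol in the gas phase and one of 8.8 kcal/mol in a conductor-like polarizable continuum model of acetonitrile, a shift of +2.6 kcal/mol with the change of medium. Looking at all 217 counted steps of this class, eight of ten shifts lie from +1.4 kcal/mol to +3.0 kcal/mol, around a median of +2.2 kcal/mol; this step belongs to those counted and lies within that span. When a further step of the class is taken up, its barrier in the gas phase plus 2.2 kcal/mol stands for the one in the conductor-like model of acetonitrile; the margin on that is 0.8 kcal/mol (so far does the span reach from its median); the margin takes up the spread of the shift: how near a continuum model comes to a real solvent is another matter. This step's barrier by the rule is 6.2 kcal/mol plus 2.2 kcal/mol, which is 8.4 kcal/mol, beside 8.8 kcal/mol computed in the conductor-like model of acetonitrile; the two lie 0.4 kcal/mol apart, inside the margin; the barrier in the gas phase, left as it is, lies 2.6 kcal/mol from the value computed in the conductor-like model of acetonitrile.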